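`C[N+:9](=[NH:8])[NH-:6].[CH:5]#[CH:3]`

A methyl group on N9 is the one substituent other than hydrogen at the reacting atoms of the step as drawn, `C[N+:9](=[NH:8])[NH-:6].[CH:5]#[CH:3]>>C[N:9]1[NH:8][CH:5]=[CH:3][NH:6]1`. The step drawn here, read from left to right, is a 1,3-dipolar cycloaddition of an azimine to an alkyne.

In `C[N+:9](=[NH:8])[NH-:6]` a chain of three nitrogens runs N8, N9, N6. N9 stands in the middle of this chain, bears the methyl group and carries the formal positive charge. It is joined to N8 by a double bond and to N6 by a single bond, and the formal negative charge stands on N6. The two ends of the chain each hold one hydrogen, yet they are drawn differently: N8 is a neutral, doubly bonded end, and N6 is a negatively charged, singly bonded one. The partner `[CH:5]#[CH:3]` has two carbons joined by the triple bond C5-C3, with one hydrogen on each carbon, so its two ends are alike as drawn.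

Two bonds form between the partners. N8-C5 joins the doubly bonded end of the chain to one alkyne carbon, and N6-C3 joins the negatively charged end to the other. N8-N9 drops to a single bond, and C5-C3, triple in the alkyne, becomes a double bond. N9-N6 is drawn as a single bond on both sides of the arrow. Nothing is lost from either reactant as drawn. The product `C[N:9]1[NH:8][CH:5]=[CH:3][NH:6]1` is a neutral ring of five atoms, three nitrogens and two carbons, with the methyl group on N9, one hydrogen on each other ring atom and the double bond between the carbons.

Electronic energies in the gas phase, barriers from the separated molecules; both levels on geometries from B3LYP-D3(BJ)/def2-SVP. -0.2 kcal/mol: by so much this step's barrier moves from M06-2X/def2-TZVP, 15.3 kcal/mol, to ωB97M-V/def2-TZVP, 15.1 kcal/mol. Its class, 255 steps computed alike, has a median of -0.9 kcal/mol for that change, with eight of ten from -1.7 kcal/mol to -0.2 kcal/mol: this step lies at the upper edge of that span. The barrier at M06-2X/def2-TZVP with the class's median added came within 0.8 kcal/mol of the barrier at ωB97M-V/def2-TZVP in eight of ten or more of these steps: allow for as much on a next step of the class. Held against this step: the sum, 14.4 kcal/mol, lies 0.7 kcal/mol from the barrier at ωB97M-V/def2-TZVP, 15.1 kcal/mol: inside the allowance.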